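`[H]/N=[C:8](/C)[O:7]C/[CH:1]=[C:4](/C)O`

The ring of atoms in which the bonds change has four members at the saddle point, C8, O7, C1 and C4, in the reaction `[H]/N=[C:8](/C)[O:7]C/[CH:1]=[C:4](/C)O>>[H]/N=[C:8](/C)[C@:4](C)(O)[C@@H:1]1C[O:7]1`. A carbon-carbon bond forms, a carbon-oxygen bond forms, a carbon-oxygen bond breaks and a carbon-carbon double bond becomes a single bond: this pattern the step shares with the other members of its class, steps that start from one molecule, all from a public data set, all recomputed at one level. The class takes in which changing bonds share an atom and leaves out all else in a structure; in size the members go up to 10 non-hydrogen atoms. The reactant is a single open chain. At one end, C8 carries a methyl group and O7 and is doubly bonded to an imine nitrogen that has one hydrogen. O7 is joined to a methylene carbon, and that carbon is joined to C1. C1 carries one hydrogen and is doubly bonded to C4, which carries a methyl group and a hydroxyl group. In the one step drawn, C8-O7 breaks and C8-C4 forms. C1-O7 forms in the same step, and C4-C1 drops to a single bond. The new bond from O7 to C1 closes a three-membered ring of C1, O7 and the methylene carbon. C1 now carries that ring, one hydrogen and C4. C4 carries its methyl and hydroxyl groups, C1 and C8, and the product is drawn with a defined configuration at both C1 and C4. Both barriers count from the minimum at the reactant end of the path, at B3LYP-D3(BJ)/def2-SVP in the gas phase, with geometries and harmonic frequencies of that level; in this class one molecule passes through the saddle point. The zero-point energy is the vibrational energy left at absolute zero; the saddle point's share less the starting point's is added to the electronic barrier. For this step the calculation gives 82.0 kcal/mol in electronic energy and 79.4 kcal/mol with zero-point energy: its correction is -2.6 kcal/mol. In the 120 steps counted for this class the median correction is -2.5 kcal/mol, four in five from -3.4 kcal/mol to -1.7 kcal/mol; this step's correction lies inside that range. With only the electronic barrier of a further step in hand: take off 2.5 kcal/mol, keep 0.9 kcal/mol as margin; at least four of five counted steps lay inside. Checked on this step itself: 79.5 kcal/mol from the rule, 79.4 kcal/mol from the calculation, a distance of 0.1 kcal/mol, inside the margin.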